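What happens to the bonds in `COC[C:1](=[O:8])[C@H:3](C)[Si:2](C)(C)C>>COC/[C:1]([O:8][Si:2](C)(C)C)=[CH:3]/C`, and what barrier does this step have? Si2-O8 has to be made and Si2-C3 has to be broken, while C3-C1 and C1-O8 change their order in the same step. The step drawn here, read from left to right, is a 1,3-shift of a silyl group from carbon to oxygen. The reactant is an open-chain ketone. Its carbonyl carbon C1 carries the double bond to O8, a methoxymethyl group and C3. C3 is a stereocentre, drawn with one defined configuration, and it bears one hydrogen, one methyl group, the silicon atom Si2 and C1. Si2 bears three methyl groups, and these three stay on silicon in the product. O8 is bonded to C1 alone. C3 and O8 are both neighbours of C1. The methoxymethyl group has no bond among those that change. No atom is gained or lost, so reactant and product are isomers, and neither side bears a formal charge. The product is a silyl enol ether. Si2-O8 is the new bond, and O8 now links C1 to the trimethylsilyl group. C1-O8 drops to a single bond and C3-C1 rises to a double bond. C3 has lost Si2 and, besides that double bond, bears its hydrogen and its methyl group, so it is no longer a stereocentre. Across the double bond the methyl group on C3 and the methoxymethyl group on C1 are drawn on opposite sides. Both barriers are electronic energies in the gas phase, counted from the reactant at its lowest located minimum, on geometries from B3LYP-D3(BJ)/def2-SVP. Between B3LYP/def2-SVP and B3LYP-D3(BJ)/def2-SVP this step's barrier moves by +0.4 kcal/mol: from 38.0 kcal/mol to 38.4 kcal/mol. Its class, 83 steps computed alike, has a median of +1.0 kcal/mol for that change, with eight of ten from +0.1 kcal/mol to +1.7 kcal/mol: this step lies inside that span. The barrier at B3LYP/def2-SVP with the class's median added came within 0.9 kcal/mol of the barrier at B3LYP-D3(BJ)/def2-SVP in eight of ten or more of these steps: allow for as much on a next step of the class. For this step the sum is 39.0 kcal/mol and the barrier at B3LYP-D3(BJ)/def2-SVP 38.4 kcal/mol: 0.6 kcal/mol apart, within the allowance; without the median added the miss is 0.4 kcal/mol; this step is itself among the 83 steps counted.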